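`[CH2:9]=[O+:1][O-:8].CC(C)(C)[CH:6]=[CH2:5]>>CC(C)(C)[CH:6]1[CH2:9][O:1][O:8][CH2:5]1`

`[CH2:9]=[O+:1][O-:8].c1csc([CH:6]=[CH2:5])c1>>c1csc([CH:6]2[CH2:9][O:1][O:8][CH2:5]2)c1`

One class holds both reactions shown: taken from left to right as drawn, either one is a 1,3-dipolar cycloaddition of a carbonyl oxide to an alkene.

Single change between the two structures: the group on C6, tert-butyl in the tert-butyl member and 2-thienyl in the 2-thienyl member. The rest of the drawing is the same for both. Left-hand side: two molecules. One is the carbonyl oxide, a chain of C9, O1 and O8 with a formal plus on O1 and a formal minus on O8. The other is the alkene, with its double bond between C5 and C6; C5 is the methylene end. Right-hand side: one molecule with no formal charges and a five-membered ring. The ring runs C6, C9, O1, O8, C5 and closes back on C6. Two bonds are new on the right: C9-C6 forms and O8-C5 forms. No bond is gone outright. C9-O1 drops to a single bond, and C6-C5 drops to a single bond. Now the group. On the left it sits on C6, an alkene carbon; on the right it sits on C6 as a ring atom, bonded to C9 and C5. On both sides, then, it stands directly on an atom whose bonds change. The tert-butyl group attaches through its central carbon, the 2-thienyl group through the ring carbon next to sulfur.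

Only the kind of energy changes; level and medium stay B3LYP-D3(BJ)/def2-SVP and the gas phase; lower means more negative or less positive, and a lower member is named only where the two differ by more than 1.0 kcal/mol; for both members the reaction energy is taken between the separate, relaxed molecules of the two sides, right-hand side less left-hand side; the structures of reactants and products were optimised once, at B3LYP-D3(BJ)/def2-SVP, and their harmonic frequencies come from that level too; each free energy is that of ideal gases at 1 atm and 298.15 K; where two molecules become one, the free motion of two is traded for vibration in one, and the entropy so lost puts the reaction energy in free energy above the electronic one.

In electronic energy the tert-butyl member shows a reaction energy of -66.7 kcal/mol, the 2-thienyl member one of -63.0 kcal/mol: the tert-butyl member is lower in reaction energy by 3.7 kcal/mol.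

The tert-butyl member's reaction energy in free energy amounts to -48.4 kcal/mol, the 2-thienyl member's to -45.4 kcal/mol; the difference comes to 3.0 kcal/mol, and the lower value belongs to the tert-butyl member.

On paper, the 2-thienyl member's reaction forwards and the tert-butyl member's backwards add up to an exchange, whose energy is the 2-thienyl member's reaction energy less the tert-butyl member's.

The step from electronic energy to free energy changes the reaction energy of the tert-butyl member by +18.3 kcal/mol and that of the 2-thienyl member by +17.6 kcal/mol; with its sign, the difference is +3.7 kcal/mol before and +3.0 kcal/mol after the change, 0.7 kcal/mol apart.

Within the class (196 counted pairs from 175 reactions), one reaction energy shifts by 17.9 kcal/mol and a pair's difference by 0.4 kcal/mol (median sizes); in eight pairs out of ten the difference changes by 0.8 kcal/mol at most; of 136 pairs with a lower member in electronic energy, that member is still the lower in free energy in 121, the other one in none, and the call is too close in 15; this pair is part of that count.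

On a further pair from this class, estimate the difference in free energy by the one in electronic energy; eight times out of ten the two lie within 0.8 kcal/mol; in 121 of the 136 ranked pairs the lower member stays the same; single reaction energies are shifted at least twice as much, 17.9 kcal/mol against 0.4 kcal/mol in the median; the accuracy of the harmonic treatment is not what these counts test.

The rule, applied to this pair, misses by 0.7 kcal/mol, within the 0.8 kcal/mol allowed; in electronic energy as in free energy, the lower reaction energy belongs to the tert-butyl member.

How often such an estimate holds was counted on some computed cases of the class; for further cases it may hold less often.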